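In `CC(C)(C)/[CH:9]=[N+:5](/C)[O-:4].CC(=O)[C:3]#[CH:2]>>CC(=O)[C:3]1=[CH:2][C@H:9](C(C)(C)C)[N:5](C)[O:4]1` the bonds to be made are C9-C2 and O4-C3. As drawn, from left to right, this step is a 1,3-dipolar cycloaddition of a nitrone to an alkyne. The nitrone `CC(C)(C)/[CH:9]=[N+:5](/C)[O-:4]` holds its reacting atoms in a chain of three: C9, N5 and O4. C9 is the carbon end of this chain; it bears one hydrogen and a tert-butyl group, and a double bond joins it to N5. N5 bears a methyl group and a formal positive charge, and O4, bonded to N5 alone, bears a formal negative charge. The alkyne `CC(=O)[C:3]#[CH:2]` brings the two ends of its triple bond. C2 is the terminal carbon and bears one hydrogen; C3 bears an acetyl group, attached through its carbonyl carbon. The two ends of the alkyne are distinct, and so are the two ends of the nitrone chain, so the pairing has to be read from the labels: the oxygen O4 is joined to the acetyl-bearing C3, and the carbon C9 to the hydrogen-bearing C2. C9-N5 drops to a single bond, and C2-C3, a triple bond in the alkyne, remains as a double bond in the product. The product `CC(=O)[C:3]1=[CH:2][C@H:9](C(C)(C)C)[N:5](C)[O:4]1` has a new five-membered ring, closed by the two new bonds and made up of O4, N5, C9, C2 and C3. Its formal charges are gone, and C9, now bonded to C2, is a stereocentre drawn in one configuration. On geometries from B3LYP-D3(BJ)/def2-SVP throughout: electronic energies in the gas phase, with barriers from the separated molecules. From M06-2X/def2-TZVP to ωB97M-V/def2-TZVP this step's barrier goes from 12.0 kcal/mol to 10.8 kcal/mol: by -1.2 kcal/mol. Among the 194 steps of its class computed alike the median move is -1.2 kcal/mol; between -1.9 kcal/mol and -0.8 kcal/mol lie eight of ten: this step lies inside that span. In eight of ten or more of these steps the class's median, added to the barrier at M06-2X/def2-TZVP, gave the barrier at ωB97M-V/def2-TZVP to within 0.7 kcal/mol: on a next step of the class computed alike allow for that much. For this step too the sum came within the allowance: 10.8 kcal/mol, 0.0 kcal/mol from its barrier at ωB97M-V/def2-TZVP.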